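`COC[N:3]=[N+:5]=[N-:2].C1COC([C:6]#[CH:1])O1`

What does exchanging the group on N3 of an azide do to its cycloaddition with the alkyne `C#CC1OCCO1`? The methoxymethyl member runs as `COC[N:3]=[N+:5]=[N-:2].C1COC([C:6]#[CH:1])O1>>COC[n:3]1[n:5][n:2][cH:1][c:6]1C1OCCO1`. The methylsulfonyl member starts from `CS(=O)(=O)[N:3]=[N+:5]=[N-:2]`, meets the same alkyne and ends in `CS(=O)(=O)[n:3]1[n:5][n:2][cH:1][c:6]1C1OCCO1`. Only the group on N3 differs between the two reactions. In both members, N3-C6 and N2-C1 form, and the drawn triple bond C6-C1 ends as a bond of the new ring. The varied group sits directly on N3, an atom that gains a bond in this step; N5 separates it from N2, the other end of the azide. C6 carries the cyclic acetal and C1 its hydrogen, in both members alike.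

Four questions are open. How high is the barrier in each member? Which of the two new bonds has come further at each transition state? Where does each step end? On which reacting atoms does the charge differ between the members?

Throughout, unless something else is named, barriers are counted from the complex of the two partners and given in electronic energy, in the gas phase, at ωB97M-V/def2-TZVP//B3LYP-D3(BJ)/def2-SVP. For the two members, going from the methylsulfonyl member to the methoxymethyl member lowers the barrier in electronic energy above the complex of the two partners at ωB97M-V/def2-TZVP//B3LYP-D3(BJ)/def2-SVP in the gas phase by 1.1 kcal/mol, from 22.8 kcal/mol to 21.7 kcal/mol.

Each transition state holds a ring of five reacting atoms: N3, N5, N2, C1 and C6. For these structures, charges are IAO charges and bond orders are Wiberg bond orders in the IAO basis, at B3LYP-D3(BJ)/def2-SVP. The varied group stands on N3. The next bonds to ask about are N3-C6 and then N2-C1. N2-C1 and N3-C6 are about equally far along at the transition state of the methoxymethyl member, and N2-C1 and N3-C6 are about equally far along at the transition state of the methylsulfonyl member. Set side by side, the two members are about the same in the share of its change in bond order that N3-C6 has made, the share of its change in bond order that N2-C1 has made and the charge on C1, all at the transition state. As for the place on the path, the transition state is early in both members. At the end of the path stand the two ring products, and the reaction energy in electronic energy between the minima at the two ends of the path at ωB97M-V/def2-TZVP//B3LYP-D3(BJ)/def2-SVP in the gas phase for the methylsulfonyl member, -62.6 kcal/mol, is higher than that for the methoxymethyl member, -70.4 kcal/mol.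

The charges on the reacting atoms remain. On N3, the atom that bears the varied group, the charge on N3 at the transition state of the methoxymethyl member, -0.22 e, is more positive than that at the transition state of the methylsulfonyl member, -0.46 e. At N2, the other end of the azide, the charge on N2 at the transition state of the methoxymethyl member, -0.15 e, is more negative than that at the transition state of the methylsulfonyl member, -0.11 e. On C6, the alkyne carbon that bonds to N3, the charge on C6 at the transition state of the methylsulfonyl member, -0.03 e, is more positive than that at the transition state of the methoxymethyl member, -0.07 e. Does the charge on C6 go along with the barrier in this pair?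

In this pair the lower barrier in electronic energy above the complex of the two partners at ωB97M-V/def2-TZVP//B3LYP-D3(BJ)/def2-SVP in the gas phase goes with the more negative charge on C6 at the transition state.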